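I begin with what the forecaster could see. It could see the structures, the bonds that change, the level and the medium. It could see no number of the calculation. I read the step as drawn: `COC(=O)[N-:2]/[N+:6](C)=[N:4]/C.N#CC[C:8]#[CH:3]>>COC(=O)[N:2]1[N:6](C)[N:4](C)[CH:3]=[C:8]1CC#N`. As drawn, from left to right, this step is a 1,3-dipolar cycloaddition of an azimine to an alkyne. Partner A is `C/[N:4]=[N+:6](\C)[N-:2]C(=O)OC`, which bears N2, N4 and N6, and partner B is `[CH:3]#[C:8]CC#N`, which bears C3 and C8.

I walk along the structures. Partner A is a chain of three nitrogens. N2 carries the ester group and a formal negative charge. N6 carries a methyl group and a formal positive charge. N4 carries the other methyl group and is double-bonded to N6. Partner B has the triple bond C3-C8. C3 is the terminal carbon with its hydrogen, and C8 carries the cyanomethyl group. Two bonds form, N4-C3 and N2-C8. The product as drawn has a ring of five atoms.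

Now the forecaster's reasoning. The forecaster reasoned that the ester group spreads the negative charge of N2 and makes that end a sluggish nucleophile. It expected this to push the barrier up. It judged the cyanomethyl group weakly withdrawing through its saturated carbon. It pictured the alkyne as nearly unpolarized. The forecaster judged the partners not strongly matched as donor and acceptor. On the lengths, the forecaster reasoned that the delocalized N2 attacks the substituted carbon C8. It expected N4, next to the positive N6, to bond to the terminal carbon C3. It expected N4-C3 to be the shorter of the two at the saddle point. The forecaster assumed a moderately exothermic ring formation. It expected the saddle point to sit near the middle of the path.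

Now I want the height of the climb. What follows is electronic energy at ωB97M-V/def2-TZVP on geometries from B3LYP-D3(BJ)/def2-SVP in the gas phase, with each barrier counted from the separated molecules, wherever nothing else is named. On the geometries optimised at B3LYP-D3(BJ)/def2-SVP, the saddle point's and those of the minima on both sides, the barrier in electronic energy above the separated molecules in the gas phase comes to 4.7 kcal/mol at B3LYP-D3(BJ)/def2-SVP, 9.9 kcal/mol at M06-2X/6-311+G(d,p), 9.1 kcal/mol at PBE0-D3(BJ)/def2-TZVP, 8.1 kcal/mol at ωB97X-D/def2-SVP and 11.8 kcal/mol at ωB97M-V/def2-TZVP. The blind forecast of 17.0 kcal/mol for the barrier in electronic energy above the separated molecules at ωB97M-V/def2-TZVP//B3LYP-D3(BJ)/def2-SVP in the gas phase proved 5.2 kcal/mol too high.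

I move on to the end of the step. The whole change comes with a reaction energy that comes to -67.7 kcal/mol between the separate, relaxed molecules of the two sides, in electronic energy at ωB97M-V/def2-TZVP//B3LYP-D3(BJ)/def2-SVP in the gas phase.

Then the medium, with a continuum around the molecules. Going from the gas phase to the SMD (solvation model based on density) continuum model of toluene at B3LYP-D3(BJ)/def2-SVP, in electronic energy, raises the barrier, counted from the separated molecules, by 2.3 kcal/mol. Going from the gas phase to the SMD (solvation model based on density) continuum model of acetonitrile at B3LYP-D3(BJ)/def2-SVP, in electronic energy, raises the barrier, counted from the separated molecules, by 5.4 kcal/mol.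

I check the frontier orbitals next. Partner A has the HOMO of partner A at -6.5 eV at B3LYP-D3(BJ)/def2-SVP and the LUMO of partner A at -2.0 eV at B3LYP-D3(BJ)/def2-SVP. Partner B has the HOMO of partner B at -8.1 eV at B3LYP-D3(BJ)/def2-SVP and the LUMO of partner B at 0.0 eV at B3LYP-D3(BJ)/def2-SVP. The gap from the HOMO of partner A to the LUMO of partner B at B3LYP-D3(BJ)/def2-SVP, 6.5 eV, is larger than the gap from the HOMO of partner B to the LUMO of partner A at B3LYP-D3(BJ)/def2-SVP, 6.1 eV.

On to the geometry of the saddle point. The optimised structure has an N4-C3 distance of 2.11 Å at the transition state. The forecast of 2.20 Å for N4-C3 proved 0.09 Å too long, which counts as a hit. The partner bond in the new ring shows an N2-C8 distance of 2.17 Å. The forecast of 2.30 Å for N2-C8 proved 0.13 Å too long, which counts as a hit. For scale I go to the other end of the path, where the ring has an N4-C3 distance of 1.39 Å at the product end of the path and an N2-C8 distance of 1.44 Å.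

Lengths alone leave me short of one question: how far have the bonds come? Bond orders are Wiberg bond orders in the IAO basis and charges are IAO charges, at B3LYP-D3(BJ)/def2-SVP. At the saddle point the new bonds carry N4-C3 with a bond order of 0.36 at the transition state and N2-C8 with a bond order of 0.30. The bonds present from the start stand at N4-N6 with a bond order of 1.36 and C3-C8 with a bond order of 2.47. N4-C3 stands at 32% of its change in bond order. N2-C8 stands at 30% of its change in bond order. The pair shows a synchronicity of 0.97 at the transition state. N4-C3 and N2-C8 are about equally far along at the transition state. Along the path the bonds change in one stage. On average the two forming bonds stand at 31% of their change in bond order at the transition state. The blind forecast that the transition state would be central does not hold: this is an early transition state.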